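The forecaster had the structures, the bonds that change, the level and the medium. It had no number of the calculation. So I look at what it looked at. The step it faced: `Clc1cccc([N:8]=[N+:4]=[N-:9])c1.O=C(C(F)(F)F)[CH:5]=[CH2:7]>>O=C(C(F)(F)F)[C@@H:5]1[N:9]=[N:4][N:8](c2cccc(Cl)c2)[CH2:7]1`.

As drawn, from left to right, this step is a 1,3-dipolar cycloaddition of an azide to an alkene.

Partner A is `[N-:9]=[N+:4]=[N:8]c1cccc(Cl)c1`, which bears N4, N8 and N9, and partner B is `[CH2:7]=[CH:5]C(=O)C(F)(F)F`, which bears C5 and C7.

I read the azide chain from the ring outward. N8 carries the aryl ring, and that ring has a chlorine at the meta position. N4 stands in the middle of the chain and bears the formal positive charge. N9 is the terminal nitrogen and bears the formal negative charge. Now the alkene. C7 is the methylene end. C5 carries one hydrogen and the trifluoroacetyl group. Two bonds form: N8-C7 and N9-C5. The aryl nitrogen ends up on the methylene carbon. The terminal nitrogen ends up on the carbon with the ketone. The product is a ring of five atoms. C7-C5 drops to a single bond. N8-N4 drops to a single bond. N9-N4 is drawn double on both sides.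

Now the forecaster's reasoning, kept short. The forecaster reasoned that the trifluoroacetyl group would pull electron density from the alkene. It expected C7 to be the more electrophilic end. It reasoned that the forming bonds should be unequal at the transition state. N8-C7 at the unsubstituted end should be the shorter at the transition state. N9-C5 at the carbon bearing the ketone should be the longer. The forecaster guessed a figure for each of the two.

Next came the look of the transition state. The forecaster judged that bond formation there would be modest. It pictured an azide only slightly bent and an alkene only slightly pyramidalized. It expected an early transition state since building the ring should release a large amount of energy.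

Last came the barrier. The forecaster thought the trifluoroacetyl group should lower it relative to simple alkenes. It assumed azides would be only moderately reactive dipoles. It expected the meta chlorine to reduce the azide's nucleophilicity slightly. The forecaster guessed one figure for the barrier.

I leave the forecast there and open the calculation. What kind of path is it? The path runs in one stage. The saddle point has a single imaginary frequency of 383i cm-1. Its reacting atoms form a ring of five. The shape is s-cis: the oxygen of the carbonyl group on C5 stands on the same side of its bond to C5 as the double bond C7-C5.

I take the distances one bond at a time. The optimised structure has N8-C7 at 2.00 Å at the transition state. The forecast of 2.10 Å for N8-C7 is 0.10 Å longer than the calculated value and counts as a hit. I move across the ring and find N9-C5 at 2.28 Å. The forecast of 2.40 Å for N9-C5 is 0.12 Å longer than the calculated value and counts as a hit. For scale I check where the two bonds end up. The path closes with N8-C7 at 1.46 Å at the product end of the path and N9-C5 at 1.50 Å.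

Distance is one measure. I want a second one. Bond orders are Wiberg bond orders in the IAO basis and charges are IAO charges, at B3LYP-D3(BJ)/def2-SVP. The saddle point carries an N8-C7 bond order of 0.42 at the transition state and an N9-C5 bond order of 0.29. The azide chain there shows an N8-N4 bond order of 1.38 and an N9-N4 bond order of 2.15. The alkene carbons share a C7-C5 bond order of 1.46.

How far have the forming bonds come? N8-C7 has made 43% of its change in bond order. N9-C5 has made 30% of its change in bond order. On average the two forming bonds stand at 36% of their change in bond order. The blind forecast that the transition state would be early holds: the saddle point is early. I note a synchronicity of 0.82 at the transition state as well. The imaginary mode gives one more view. Of the stretching of the two forming bonds in the imaginary mode, N8-C7 makes up 53%.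

Now the electrons. Where does the charge go? Partner A has given up 0.06 e of charge at the transition state. Partner B has taken up 0.06 e of charge at the transition state. I check the orbitals next. Partner A has the HOMO of partner A at -6.6 eV at B3LYP-D3(BJ)/def2-SVP and the LUMO of partner A at -1.4 eV at B3LYP-D3(BJ)/def2-SVP. Partner B has the HOMO of partner B at -7.9 eV at B3LYP-D3(BJ)/def2-SVP and the LUMO of partner B at -2.7 eV at B3LYP-D3(BJ)/def2-SVP. The gap from the HOMO of partner B to the LUMO of partner A at B3LYP-D3(BJ)/def2-SVP, 6.6 eV, is larger than the gap from the HOMO of partner A to the LUMO of partner B at B3LYP-D3(BJ)/def2-SVP, 3.9 eV.

That leaves the energy. What follows is electronic energy at B3LYP-D3(BJ)/def2-TZVP on geometries from B3LYP-D3(BJ)/def2-SVP in the gas phase, with each barrier counted from the separated molecules, wherever nothing else is named. I begin with the two ends of the step. The calculation places them at a reaction energy of -17.8 kcal/mol between the separate, relaxed molecules of the two sides, in electronic energy at B3LYP-D3(BJ)/def2-TZVP//B3LYP-D3(BJ)/def2-SVP in the gas phase.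

Then I split the climb into what the partners pay and what they get back. The electronic distortion energy of partner A at B3LYP-D3(BJ)/def2-SVP in the gas phase, 18.6 kcal/mol, is larger than that of partner B, 6.6 kcal/mol. The 18.6 kcal/mol of electronic energy to distort partner A, the 6.6 kcal/mol of electronic energy to distort partner B and the electronic interaction energy of -16.4 kcal/mol between them add up to the barrier of 8.8 kcal/mol in electronic energy above the separated molecules at B3LYP-D3(BJ)/def2-SVP in the gas phase.

Now the height itself, on every level I have, with the home level at the end. On the geometries optimised at B3LYP-D3(BJ)/def2-SVP, the saddle point's and those of the minima on both sides, the barrier in electronic energy above the separated molecules in the gas phase comes to 8.8 kcal/mol at B3LYP-D3(BJ)/def2-SVP, 7.7 kcal/mol at B3LYP-D3(BJ)/6-31G(d), 13.6 kcal/mol at M06-2X/6-311+G(d,p), 12.6 kcal/mol at ωB97X-D/def2-SVP and 12.7 kcal/mol at B3LYP-D3(BJ)/def2-TZVP. The blind forecast of 15.0 kcal/mol for the barrier in electronic energy above the separated molecules at B3LYP-D3(BJ)/def2-TZVP//B3LYP-D3(BJ)/def2-SVP in the gas phase lies 2.3 kcal/mol over the calculated value. With the geometries unchanged, a better level, ωB97M-V/def2-TZVP, gives this step a barrier of 14.5 kcal/mol and a reaction energy of -27.0 kcal/mol.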